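Let us start with what we can read off the board. Here is `CC[C:6](C)=[N+:2]=[N-:3]`: C6 carries an ethyl group and a methyl group, it is doubly bonded to N2, and N2 is doubly bonded to the terminal N3. N2 bears a positive formal charge and N3 a negative one. Beside it we write `FC[C:7]#[CH:4]`: C4 is the terminal alkyne carbon with its hydrogen, C7 carries the fluoromethyl group, and a triple bond joins the two.

Now we draw the fork. The first path runs `CC[C:6](C)=[N+:2]=[N-:3].FC[C:7]#[CH:4]>>CC[C@:6]1(C)[N:2]=[N:3][C:7](CF)=[CH:4]1`. In it C6-C4 forms and N3-C7 forms, and we call it the substituted carbon at nitrogen path. The second path runs `CC[C:6](C)=[N+:2]=[N-:3].FC[C:7]#[CH:4]>>CC[C@@:6]1(C)[N:2]=[N:3][CH:4]=[C:7]1CF`. In it C6-C7 forms and N3-C4 forms, and we call it the substituted carbon at carbon path. Each product, `CC[C@@]1(C)C=C(CF)N=N1` on one side and `CC[C@@]1(C)N=NC=C1CF` on the other, holds a five-membered ring.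

What would one look for from the structures alone? The forecaster reasoned that C6 would be the nucleophilic end of the dipole. It reasoned that the fluoromethyl group would polarise the alkyne and place the larger empty-orbital coefficient on C4. The forecaster argued that the ethyl or methyl group on C6 would press against the fluoromethyl group if C6 met C7, and that the small N3 would tolerate C7 easily. The forecaster expected that the substituted carbon at nitrogen path would have the lower barrier. It guessed a size for the gap as well.

Energies are given in electronic energy at ωB97M-V/def2-TZVP//B3LYP-D3(BJ)/def2-SVP in the gas phase and a barrier is counted from the separated molecules, unless something else is named. On the direction: the blind forecast that the substituted carbon at nitrogen path would have the lower barrier holds: the barrier in electronic energy above the separated molecules at ωB97M-V/def2-TZVP//B3LYP-D3(BJ)/def2-SVP in the gas phase on the substituted carbon at carbon path, 11.2 kcal/mol, is higher than that on the substituted carbon at nitrogen path, 7.7 kcal/mol. The blind forecast of 2.5 kcal/mol for the gap by which the substituted carbon at nitrogen path would lie below the other, both barriers taken in electronic energy above the separated molecules at ωB97M-V/def2-TZVP//B3LYP-D3(BJ)/def2-SVP in the gas phase, came out 1.0 kcal/mol too small, which counts as a hit.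

Now we walk each path to its saddle point. A word on terms comes along the way: by bond order is meant the Wiberg bond order in the IAO basis, by charge the IAO charge, at B3LYP-D3(BJ)/def2-SVP. We begin with the pair C6-C4 and N3-C7. C6-C4 has covered 28% of the way to its product bond order at the transition state of the substituted carbon at nitrogen path, and N3-C7 has covered 18% of the way to its product bond order. The other path has its own pair, C6-C7 and N3-C4. C6-C7 has covered 26% of the way to its product bond order at the transition state of the substituted carbon at carbon path, and N3-C4 has covered 24% of the way to its product bond order. C6-C7 and N3-C4 are about equally far along at the transition state of the substituted carbon at carbon path. And where do these saddle points sit between reactants and products? The transition state is early in both paths.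

We set the two barriers side by side: the barrier in electronic energy above the separated molecules at ωB97M-V/def2-TZVP//B3LYP-D3(BJ)/def2-SVP in the gas phase of the substituted carbon at carbon path lies 3.5 kcal/mol above that of the substituted carbon at nitrogen path. The substituted carbon at nitrogen path is favoured over the substituted carbon at carbon path, of the paths computed. For the two products, the reaction energy in electronic energy between the separate, relaxed molecules of the two sides at ωB97M-V/def2-TZVP//B3LYP-D3(BJ)/def2-SVP in the gas phase on the substituted carbon at nitrogen path, -62.6 kcal/mol, and that on the substituted carbon at carbon path, -62.3 kcal/mol, are about the same.

What sets the two saddle points apart, atom by atom? For C6, the charge on C6 at the transition state of the substituted carbon at nitrogen path, 0.04 e, and that at the transition state of the substituted carbon at carbon path, 0.02 e, are about the same. For N3, the charge on N3 at the transition state of the substituted carbon at carbon path, -0.10 e, is more positive than that at the transition state of the substituted carbon at nitrogen path, -0.13 e. The alkyne carbons complete the set. On one side of the board we see C4 with a charge of -0.24 e at the transition state of the substituted carbon at nitrogen path and C7 with a charge of -0.08 e. On the other stand C4 with a charge of -0.22 e at the transition state of the substituted carbon at carbon path and C7 with a charge of -0.10 e.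

We finish the board with one last pair of barriers: the barrier in electronic energy above the separated molecules at B3LYP-D3(BJ)/def2-SVP in the gas phase on the substituted carbon at nitrogen path, 4.7 kcal/mol, is lower than that on the substituted carbon at carbon path, 8.1 kcal/mol.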